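Notes to self on carbon monoxide loss from a substituted ring ketone. Start with what is drawn. The reactant `CC(C)C[C:8]1=[CH:7][CH2:5][C:4](=[O:3])[C@H:2]1C` is a five-membered ring with one ketone in it. The carbonyl carbon is C4, double-bonded to O3. On one side of C4 sits C5, a plain methylene with two hydrogens; on the other sits C2, which carries a methyl group and one hydrogen and is the only stereocentre. C2 is bonded to C8, which bears the isobutyl group, and C8 is double-bonded to C7, which has one hydrogen and is bonded to C5. The other reactant, `CC(C)C[C:8]1=[CH:7][CH2:5][C:4](=[O:3])[C@@H:2]1C`, has the same atoms and the same connections and differs in the configuration at C2. The two are mirror images, and either enantiomer can take either of the paths below.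

Both paths change the same bonds. C5-C4 breaks and C2-C4 breaks, and C4 leaves with O3 as carbon monoxide. C4-O3 rises to a triple bond, C5-C7 rises to a double bond, C8-C2 rises to a double bond, and C7-C8 drops to a single bond, which leaves a diene. The paths go by the name of the alkene they make at C8-C2: the Z-alkene path is `CC(C)C[C:8]1=[CH:7][CH2:5][C:4](=[O:3])[C@H:2]1C>>CC(C)C/[C:8]([CH:7]=[CH2:5])=[CH:2]/C.[C-:4]#[O+:3]`, and the E-alkene path is `CC(C)C[C:8]1=[CH:7][CH2:5][C:4](=[O:3])[C@@H:2]1C>>CC(C)C/[C:8]([CH:7]=[CH2:5])=[CH:2]\C.[C-:4]#[O+:3]`.

The forecaster reasoned that everything separating the two paths would be decided at C2, where the methyl group would have to rotate as C2-C4 breaks. On the E-alkene path the methyl would rotate outward and would end up cis to the isobutyl group on C8. On the Z-alkene path it would rotate inward, toward the inner hydrogen on C5 and the interior of the forming diene. The forecaster judged that a methyl cis to a flexible alkyl chain would be a milder problem than a methyl pushed against the inside of a diene during bond breaking. The forecaster expected that the E-alkene path would have the lower barrier. The forecaster thought that the methyl was small and that the gap would be moderate.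

Barriers are counted from the reactant at its lowest located minimum; unless something else is named they are given in electronic energy, in the gas phase, at ωB97M-V/def2-TZVP//B3LYP-D3(BJ)/def2-SVP. The blind forecast that the E-alkene path would have the lower barrier holds: the barrier in electronic energy above the reactant at its lowest located minimum at ωB97M-V/def2-TZVP//B3LYP-D3(BJ)/def2-SVP in the gas phase on the E-alkene path, 56.8 kcal/mol, is lower than that on the Z-alkene path, 60.4 kcal/mol. On the size of the separation, the blind forecast of 2.5 kcal/mol for the gap by which the E-alkene path would lie below the other, both barriers taken in electronic energy above the reactant at its lowest located minimum at ωB97M-V/def2-TZVP//B3LYP-D3(BJ)/def2-SVP in the gas phase, came out 1.1 kcal/mol too small, which counts as a hit. Written as a plain difference between the two paths, the barrier in electronic energy above the reactant at its lowest located minimum at ωB97M-V/def2-TZVP//B3LYP-D3(BJ)/def2-SVP in the gas phase of the Z-alkene path lies 3.6 kcal/mol above that of the E-alkene path. Putting the verdict in one line, the E-alkene path is favoured over the Z-alkene path, of the paths computed. Worth keeping beside these for later: the barrier in electronic energy above the reactant at its lowest located minimum at B3LYP-D3(BJ)/def2-SVP in the gas phase on the E-alkene path, 53.9 kcal/mol, is lower than that on the Z-alkene path, 57.4 kcal/mol.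

At the product end of each path stand the diene and carbon monoxide. The Z-alkene path comes to a reaction energy of 26.7 kcal/mol in electronic energy between the separate, relaxed molecules of the two sides at ωB97M-V/def2-TZVP//B3LYP-D3(BJ)/def2-SVP in the gas phase on the Z-alkene path. The E-alkene path comes to a reaction energy of 25.7 kcal/mol in electronic energy between the separate, relaxed molecules of the two sides at ωB97M-V/def2-TZVP//B3LYP-D3(BJ)/def2-SVP in the gas phase on the E-alkene path.

Now back to the saddle points, where the two breaking bonds can be compared. For what comes next, by bond order is meant the Wiberg bond order in the IAO basis, at B3LYP-D3(BJ)/def2-SVP. Following the Z-alkene path to its transition state, C5-C4 at the Z-alkene transition state, 2.22 Å, is longer than C2-C4, 2.08 Å. On the E-alkene path, C5-C4 at the E-alkene transition state, 2.11 Å, and C2-C4, 2.12 Å, are about the same. In bond order, at the E-alkene transition state, C2-C4 and C5-C4 are about equally far along.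

Then the two side by side, one question at a time. How far have the breaking bonds come as a pair? The mean share of their change in bond order that the two breaking bonds have made at the E-alkene transition state, 58%, and that at the Z-alkene transition state, 60%, are about the same. Where does each transition state stand along its path? The E-alkene transition state is central, and the Z-alkene transition state is late. How even is the breaking of the two bonds? The synchronicity at the Z-alkene transition state, 0.94, is smaller than that at the E-alkene transition state, 1.00. And bond by bond? C2-C4 at the E-alkene transition state, 2.12 Å, is longer than that bond at the Z-alkene transition state, 2.08 Å, and C5-C4 at the Z-alkene transition state, 2.22 Å, is longer than that bond at the E-alkene transition state, 2.11 Å.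

Does the C5-C4 distance at the transition state go along with the barrier here?

In this pair the lower barrier in electronic energy above the reactant at its lowest located minimum at ωB97M-V/def2-TZVP//B3LYP-D3(BJ)/def2-SVP in the gas phase goes with the shorter C5-C4 distance at the transition state.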